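At the transition state of this step, do the two new carbon-carbon bonds have one length or two? Here is the step as drawn: `n1c2c(c(=O)[nH]c1C(/[CH:7]=[CH:9]/c1occc1)=O)cccc2.[cH:5]1[cH:1][cH:6][cH:2]o1>>[C@@H:9]1(c2occc2)[C@@H:7](C(c2nc3c(cccc3)c(=O)[nH]2)=O)[C@@H:2]2[CH:6]=[CH:1][C@H:5]1O2`. The reaction is a Diels-Alder reaction.

Two bonds form: C9-C5 and C7-C2. C7 and C9 are the alkene carbons of the substrate, and C7-C9 turns into a single bond. In the furan, C5 and C2 are the two carbons bonded to oxygen. As drawn, C5-C1 and C6-C2 drop to single bonds, and C1-C6 turns into a double bond. In the product the oxygen bridges C5 and C2.

What sits on the reacting atoms? C7 carries a carbonyl group, whose carbon is bonded to a fused bicyclic ring system at the carbon between its two ring nitrogens. C9 carries a second furan ring, joined through a carbon next to that ring's oxygen. C5 and C2 each carry one hydrogen. The two alkene carbons differ as drawn, while the two furan carbons are alike. Does that difference appear in the new bonds at the saddle point?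

Two lengths appear: C7-C2 in the transition structure, 2.29 Å, is longer than C9-C5, 1.96 Å. One definition comes in here: GFN2-xTB gave charges and Wiberg bond orders. Do the bond orders give the same reading of the new bonds? The transition state has a C9-C5 bond order of 0.45 at the saddle and a C7-C2 bond order of 0.26. What of the bonds that the reactants bring with them? The alkene of the substrate has a C7-C9 bond order of 1.35 in the transition structure, and the furan ring has a C5-C1 bond order of 1.25, a C1-C6 bond order of 1.56 and a C6-C2 bond order of 1.33.

Which partner gives electrons? The furan has given up electron density at the saddle point, and the substrate has taken up electron density at the transition state.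

What does this geometry cost in energy, and where do the products stand?

The neural network potential OrbMol v2 provided coordinates and energies. The potential approximates ωB97M-V/def2-TZVPD. A small network taught on like steps at the potential's target DFT level corrected geometries and energies alike. For the energies, values are gas-phase electronic energy, measured from the two partners' complex. The step faces an activation barrier of 25.1 kcal/mol. Its balance is a -2.5 kcal/mol reaction energy between the path's two minima. The barrier starts from a single conformer and arrangement of the partners, and a lower one is not ruled out.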